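`COC(=O)c1ccc([S@:7]([CH2:9][CH:2]=[CH2:5])=[O:3])cc1>>COC(=O)c1ccc([S:7][O:3][CH2:5][CH:2]=[CH2:9])cc1`

`N#Cc1ccc([S@:7]([CH2:9][CH:2]=[CH2:5])=[O:3])cc1>>N#Cc1ccc([S:7][O:3][CH2:5][CH:2]=[CH2:9])cc1`

Taken from left to right as drawn, each of the two reactions is a [2,3]-sigmatropic rearrangement of an allylic sulfoxide or selenoxide (the Mislow-Evans type).

One group separates the two structures: the group on S7 is a 4-(methoxycarbonyl)phenyl group in the 4-(methoxycarbonyl)phenyl member and a 4-cyanophenyl group in the 4-cyanophenyl member. The left-hand side of each reaction is an allyl aryl sulfoxide, in which S7 carries O3, the aryl group and the methylene carbon C9, and the terminal alkene carbon is C5, doubly bonded to C2. The right-hand side of each is an isomer of its left-hand side, with the allyl group on oxygen and C9 as the terminal alkene carbon. In both members, the right-hand side has the new bond C5-O3, and C9-S7 is lost. C2-C9 rises to a double bond, while C5-C2 drops to a single bond, and S7-O3 drops to a single bond as well. On each side of each reaction the aryl group stands on S7, which places the changed group directly on an atom whose bonds change. The part of that group that differs, the methoxycarbonyl group in one member and the cyano group in the other, stands further off, on the ring carbon opposite the one bonded to S7.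

A reaction energy is, for both members, the difference between the reactant and the product, each at its lowest located minimum, left-hand side subtracted from right-hand side; a difference of 1.0 kcal/mol or less is too close to call; above that, the lower reaction energy is the more negative or less positive one; reactants and products keep the structures optimised at B3LYP-D3(BJ)/def2-SVP, at whichever level their energy is computed; the four reaction energies are electronic energies, computed for the gas phase.

Taken at B3LYP-D3(BJ)/def2-SVP, the reaction energy is -10.7 kcal/mol in the 4-(methoxycarbonyl)phenyl member's case and -11.1 kcal/mol in the 4-cyanophenyl member's: a difference of 0.4 kcal/mol, too close to call.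

The 4-(methoxycarbonyl)phenyl member has a reaction energy of 0.0 kcal/mol at ωB97M-V/def2-TZVP, the 4-cyanophenyl member one of -1.1 kcal/mol, so that the 4-cyanophenyl member lies 1.1 kcal/mol lower.

Subtracting the 4-(methoxycarbonyl)phenyl member's reaction energy from the 4-cyanophenyl member's gives the energy of a formal exchange: the 4-cyanophenyl member's reaction forwards, the 4-(methoxycarbonyl)phenyl member's backwards.

The step from B3LYP-D3(BJ)/def2-SVP to ωB97M-V/def2-TZVP changes the reaction energy of the 4-(methoxycarbonyl)phenyl member by +10.7 kcal/mol and that of the 4-cyanophenyl member by +10.0 kcal/mol; the difference between the two changes by 0.7 kcal/mol, from -0.4 kcal/mol to -1.1 kcal/mol.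

In this class, where 155 pairs of 130 reactions are counted, signs aside, the median is 9.6 kcal/mol for a reaction energy's shift and 0.8 kcal/mol for a difference's change, and 1.3 kcal/mol bounds the change in eight pairs out of ten; ranking is possible at B3LYP-D3(BJ)/def2-SVP for 103 pairs: at ωB97M-V/def2-TZVP the ranking comes out the same in 79, opposite in 1, too close to call in 23; the pairs counted for the class include this pair.

Given a further pair from this class, take the difference as it stands at B3LYP-D3(BJ)/def2-SVP and use that value at ωB97M-V/def2-TZVP: eight pairs out of ten stay within 1.3 kcal/mol; the ranking is kept in 79 of 103 ranked pairs; for a single reaction energy the median shift is 9.6 kcal/mol: at least twice a difference's 0.8 kcal/mol; whether either level is right in itself, these counts do not say.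

This pair's own difference changes by 0.7 kcal/mol between the two settings, within the rule's 1.3 kcal/mol; the call is too close at B3LYP-D3(BJ)/def2-SVP; at ωB97M-V/def2-TZVP the lower reaction energy belongs to the 4-cyanophenyl member.

How often such an estimate holds was counted on some computed cases of the class; for further cases it may hold less often.

In solution an allylic sulfoxide is as a rule more stable than its sulfenate, so that rearrangement usually runs slightly uphill.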